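The forecaster reasoned at first sight that the radical should be strongly nucleophilic because its nitrogen lone pair would donate into the singly occupied orbital on the carbon. Let us write the reaction on the board, so that we all look at the same structures: `O=C(NCCC1CCCCC1)c1ccc(S(=O)(=O)N2CCC(NC(=O)[CH:6]=[CH2:7])CC2)cc1.C[N:5](C)[CH2:8]>>C[N:5](C)[CH2:8][CH2:7][CH:6]C(=O)NC1CCN(S(=O)(=O)c2ccc(C(=O)NCCC3CCCCC3)cc2)CC1`. The numbers come from OrbMol v2, a neural network potential.

On the left we have the substrate, with a double bond between C6 and C7, and C6 is joined to the carbonyl carbon. Beside it stands the dimethylaminomethyl radical, where N5 carries two methyl groups and C8. On the right, C7 is bonded to C8 and the unpaired electron sits on C6. The bond C7-C8 forms, and C7-C6 drops to a single bond. In kind, the step is an addition of a carbon radical to the methylene end of an alkene that bears a carbonyl group.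

Now we take up the other partner as the forecaster saw it. The forecaster judged the alkene to be moderately electron-poor. It reasoned that the amide nitrogen would make the carbonyl a somewhat weaker acceptor than that of an ester. The forecaster argued that polar charge transfer from the radical to the alkene should still lower the barrier noticeably. It expected a clearly exothermic step, since a carbon-carbon sigma bond would replace a pi bond. The forecaster assumed that the loss of the amino stabilization of the radical would offset part of that gain. It inferred an early transition state, and it expected the forming C7-C8 distance to be long there. The forecaster reasoned that weak contacts between the two partners would add to the barrier. It assumed that some of those contacts would be kept at the transition state, so that the penalty should be limited.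

Before any energy goes on the board, we note that gas-phase electronic energy is meant, and barriers count from the complex of the two partners, where nothing else is named.

How high is the climb, then? The calculation gives a barrier of 5.5 kcal/mol. Only one starting conformer was followed. The blind forecast of 6.0 kcal/mol for the barrier turned out 0.5 kcal/mol too high, which counts as a hit. For the whole step we write down a reaction energy of -14.6 kcal/mol, between the minima at the two ends of the path.

Let us now set the geometries side by side, taking our time over each. The reactants show C7-C6 at 1.33 Å at the reactant end of the path and N5-C8 at 1.37 Å. The optimised product has C7-C6 at 1.48 Å at the product end of the path, N5-C8 at 1.44 Å and C7-C8 at 1.56 Å. Between these two pictures stands the saddle point, with C7-C6 at 1.36 Å at the transition state, N5-C8 at 1.35 Å and C7-C8 at 2.33 Å. The forecast of 2.31 Å for C7-C8 turned out 0.02 Å too short, which counts as a hit. The potential was fitted to ωB97M-V/def2-TZVPD.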